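`C[C@:6]1(C2CCC2)[CH2:7][O:4][C:5]1=O`

A methyl group and a cyclobutyl ring sit on C6, and the methylene carbon C7 sits next to it, in the reaction as drawn: `C[C@:6]1(C2CCC2)[CH2:7][O:4][C:5]1=O>>C[C:6](C1CCC1)=[C:5]=O.[CH2:7]=[O:4]`. The step drawn here, read from left to right, is a [2+2] cycloreversion of a beta-lactone to a ketene and a carbonyl compound. The reactant is built around a four-membered ring of C6, C7, O4 and C5. C5 is the carbonyl carbon: it bears the exocyclic oxygen, which carries no label, and it is joined to the ring oxygen O4 and to C6. O4 links C5 to C7, and these two ring bonds to O4 make up the ester group of the lactone. C7 bears two hydrogens beside its ring bonds to C6 and O4. C6 bears four carbons: C5, C7, the methyl carbon and the attached carbon of the cyclobutyl group. It holds no hydrogen, and it is the one stereocentre of the reactant as drawn. The cyclobutyl group is a second four-membered ring, joined to the lactone ring by a single bond at C6; neither this ring nor the methyl group has a bond that changes in the step. Two ring bonds break: C6-C7 and O4-C5, which share no atom. The other two ring bonds stay: C6-C5 rises to a double bond, and C7-O4 rises to a double bond. The ring is gone and two molecules stand in its place. One is the ketene `C[C:6](=[C:5]=O)C1CCC1`, in which C6 bears the methyl group and the cyclobutyl ring and is double-bonded to C5, and C5 keeps its oxygen. The other is formaldehyde, `[CH2:7]=[O:4]`, made of C7 and O4. The geometries come from B3LYP-D3(BJ)/def2-SVP; the barriers, electronic energies in the gas phase, count from the reactant at its lowest located minimum. This step's barrier is 60.9 kcal/mol at B3LYP-D3(BJ)/def2-SVP and 65.2 kcal/mol at ωB97M-V/def2-TZVP: it moves by +4.3 kcal/mol. Eight of ten of the 161 steps of its class computed alike show a move between +3.5 kcal/mol and +7.9 kcal/mol, with a median of +5.4 kcal/mol: this step lies inside that span. A next step of this class computed alike: its barrier at B3LYP-D3(BJ)/def2-SVP plus the class's median, give or take 2.5 kcal/mol, is what to expect at ωB97M-V/def2-TZVP: it held in eight of ten or more of these steps. For this step the sum is 66.3 kcal/mol and the barrier at ωB97M-V/def2-TZVP 65.2 kcal/mol: 1.1 kcal/mol apart, within the allowance.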